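I take the drawing as it stands: `C1CC[C:5]([C:3](C2CC2)=[O:2])=[C:6]([CH3:1])C1>>C1CC/[C:5](=[C:3](\C2CC2)[OH:2])[C:6](=[CH2:1])C1`.

The forecaster reasoned that the electrons would run along a chain from H1 through C1, C6, C5 and C3 to O2. I follow that chain with my own eyes and name the step as drawn.

As drawn, from left to right, this step is a [1,5] sigmatropic shift of hydrogen from a methyl group, cis to the carbonyl group, to the oxygen of an enone or enal, giving a dienol.

Let me read the structures atom by atom. The reactant holds a six-membered carbon ring and a cyclopropyl group. C5 and C6 both sit in the carbon ring, joined by a double bond. C6 carries the methyl carbon C1, and H1 is one of the hydrogens of that methyl group. C5 carries the carbonyl carbon C3. C3 carries O2 and the cyclopropyl group. The three-membered ring stays whole on both sides of the arrow.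

Now the bookkeeping. H1-C1 breaks and H1-O2 forms. In the drawn product C1-C6 rises to a double bond, and C5-C3 rises to a double bond. C6-C5 drops to a single bond, and C3-O2 drops to a single bond. The product has a methylene end on C6 and a hydroxyl group on C3. I commit to that and go on to the cost.

The forecaster reasoned, mistakenly, that the carbon-hydrogen bond was strong and unactivated, when in fact that bond is allylic and so activated. It reasoned that the oxygen lone pair had to be brought into the plane of the conjugated system. The forecaster concluded that these two demands would make the barrier high. It thought the dienol would be less stable than the conjugated ketone. The forecaster inferred that the step would run uphill. It expected a late transition state lying close to the product. The carbon-hydrogen bond should be stretched at that point, and the oxygen-hydrogen bond should already be short.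

I turn to the calculation now, one item at a time.

How high is the climb? Unless something else is named, an energy here is a free energy (low modes after Grimme, 1 M) at ωB97M-V/def2-TZVP on geometries from B3LYP-D3(BJ)/def2-SVP in the gas phase and a barrier is counted from the reactant at its lowest located minimum. The calculation puts the climb at a 31.2 kcal/mol barrier above the reactant at its lowest located minimum, in free energy (low modes after Grimme, 1 M) at ωB97M-V/def2-TZVP//B3LYP-D3(BJ)/def2-SVP in the gas phase. The blind forecast of 38.0 kcal/mol for the barrier in free energy (low modes after Grimme, 1 M) above the reactant at its lowest located minimum at ωB97M-V/def2-TZVP//B3LYP-D3(BJ)/def2-SVP in the gas phase came out 6.8 kcal/mol too high.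

Where does the step end? The computed path closes with a reaction energy of 13.6 kcal/mol between the reactant and the product, each at its lowest located minimum, in free energy (low modes after Grimme, 1 M) at ωB97M-V/def2-TZVP//B3LYP-D3(BJ)/def2-SVP in the gas phase.

Now the saddle point itself. The optimised structure has a single imaginary frequency of 1749i cm-1. Of the stretching of the two forming and breaking bonds in the imaginary mode, H1-O2 makes up 54%.

I go to the carbon end of the moving hydrogen. The path opens with an H1-C1 distance of 1.10 Å at the reactant end of the path. At the saddle point I find an H1-C1 distance of 1.39 Å at the transition state. The forecast of 1.40 Å for H1-C1 came out 0.01 Å too long, which counts as a hit.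

Across at the oxygen, the same structure shows an H1-O2 distance of 1.23 Å. The forecast of 1.24 Å for H1-O2 came out 0.01 Å too long, which counts as a hit. The path closes on an H1-O2 distance of 0.97 Å at the product end of the path.

Next I want the electrons. The charges are IAO charges and the bond orders are of Wiberg's kind, in the IAO basis, at B3LYP-D3(BJ)/def2-SVP. I set H1 beside itself: the path starts with H1 with a charge of 0.16 e at the reactant end of the path, and the saddle point has H1 with a charge of 0.27 e at the transition state. The carbon it leaves gets the same treatment, with C1 with a charge of -0.39 e at the reactant end of the path and C1 with a charge of -0.47 e at the transition state. At the oxygen the pair is O2 with a charge of -0.45 e at the reactant end of the path and O2 with a charge of -0.46 e at the transition state.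

Now the bonds at the saddle point. The two bonds to H1 carry a bond order of 0.43 for H1-C1 and a bond order of 0.43 for H1-O2. Along the carbon chain I find a bond order of 1.37 for C1-C6, a bond order of 1.36 for C6-C5 and a bond order of 1.34 for C5-C3. The carbonyl end has a bond order of 1.37 for C3-O2.

What is the course of the change? Along the path the bonds change in one stage.

One question remains: how far along is the saddle point? H1-C1 has covered 56% of the way to its product bond order at the transition state. H1-O2 has covered 52% of the way to its product bond order. The two forming and breaking bonds have made 54% of their change in bond order on average. The blind forecast that the transition state would be late does not hold: this is a central transition state.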